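For the step `CCC(=O)[N-:7][N+:3](C)=[CH2:4].NC(=O)[CH:1]=[CH2:5]>>CCC(=O)[N:7]1[N:3](C)[CH2:4][C@@H:1](C(N)=O)[CH2:5]1`, which bonds change, what is its barrier, and what allowance goes with a next step of its class? Two bonds have to be made, C4-C1 and N7-C5, while C4-N3 drops to a single bond and C1-C5 drops to a single bond. The step drawn here, read from left to right, is a 1,3-dipolar cycloaddition of an azomethine imine to an alkene. The dipole is the left-hand molecule: its middle atom N3 carries the formal positive charge and a methyl group, and is doubly bonded to the methylene end C4. Its other end, N7, carries the formal negative charge and a propanoyl group, whose carbonyl carbon is bonded directly to N7. The alkene is acrylamide: C1 bears one hydrogen and the carbamoyl group, and C5 is a methylene end. In the product, C4-C1 and N7-C5 close a saturated five-membered ring of N7, N3, C4, C1 and C5, with its two nitrogens adjacent. N3 and N7 are now neutral, and C1 is a stereocentre bearing the carbamoyl group. Both barriers are electronic energies in the gas phase, counted from the separated molecules, on geometries from B3LYP-D3(BJ)/def2-SVP. The path computed for this step runs through the exo saddle point. The barrier of this step: 13.6 kcal/mol at B3LYP/def2-SVP; 3.6 kcal/mol at B3LYP-D3(BJ)/def2-SVP; the move, -10.0 kcal/mol. Among the 339 steps of its class computed alike the median move is -9.6 kcal/mol; between -10.8 kcal/mol and -8.3 kcal/mol lie eight of ten: this step lies inside that span. To estimate the barrier at B3LYP-D3(BJ)/def2-SVP of a next step computed alike, take its barrier at B3LYP/def2-SVP, add the median of the class and keep 1.3 kcal/mol as allowance; eight of ten or more of the counted steps lay inside. By themselves this step's two barriers differ by 10.0 kcal/mol; with the median added the sum reads 4.0 kcal/mol and misses by 0.4 kcal/mol: within the allowance. This step belongs to the 339 steps counted.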